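`COC(=O)C[N:9]=[N+:5]=[N-:8].O=C[CH:4]=[CH2:3]`

N9, the nitrogen at one end of the azide chain, carries a methylene group that links it to a methyl ester; N8 at the other end carries no substituent, and N5 stands between them. In the partner, C4 carries an aldehyde group, while C3 is a bare methylene end. The reaction as drawn is `COC(=O)C[N:9]=[N+:5]=[N-:8].O=C[CH:4]=[CH2:3]>>COC(=O)C[N:9]1[N:5]=[N:8][C@@H:4](C=O)[CH2:3]1`. The step drawn here, read from left to right, is a 1,3-dipolar cycloaddition of an azide to an alkene. Two bonds form: N9-C3 joins the nitrogen with the ester chain to the methylene end, and N8-C4 joins the unsubstituted nitrogen to the carbon with the aldehyde group. N9-N5 drops to a single bond, and C3-C4 drops to a single bond. The aldehyde group stays on C4 and the ester chain stays on N9, and C4 is a stereocentre in the product as drawn.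

The saddle point and the minima on both sides were optimised at B3LYP-D3(BJ)/def2-SVP in the gas phase. At the saddle point the reacting atoms form a ring of five atoms, and the structure is s-cis: the non-reacting carbonyl group on C4 has its oxygen on the same side of its bond to C4 as the double bond C3-C4. The other levels, B3LYP/6-31G(d) and B3LYP-D3(BJ)/6-31G(d), enter as single points on those geometries. How high is the barrier, and how far does the number differ from one level to the next?

Unless something else is named, an energy here is an electronic energy at B3LYP-D3(BJ)/def2-SVP in the gas phase and a barrier is counted from the separated molecules. The step carries a 6.4 kcal/mol barrier above the separated molecules, in electronic energy at B3LYP-D3(BJ)/def2-SVP in the gas phase. One single point on the same geometries returns a 14.3 kcal/mol barrier above the separated molecules, in electronic energy at B3LYP/6-31G(d)//B3LYP-D3(BJ)/def2-SVP in the gas phase. The other single point returns a 6.2 kcal/mol barrier above the separated molecules, in electronic energy at B3LYP-D3(BJ)/6-31G(d)//B3LYP-D3(BJ)/def2-SVP in the gas phase.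

Now the two ends of the step. Here the calculation yields a reaction energy of -27.8 kcal/mol between the separate, relaxed molecules of the two sides, in electronic energy at B3LYP-D3(BJ)/def2-SVP in the gas phase. The first single point yields a reaction energy of -21.6 kcal/mol between the separate, relaxed molecules of the two sides, in electronic energy at B3LYP/6-31G(d)//B3LYP-D3(BJ)/def2-SVP in the gas phase. The second single point yields a reaction energy of -28.8 kcal/mol between the separate, relaxed molecules of the two sides, in electronic energy at B3LYP-D3(BJ)/6-31G(d)//B3LYP-D3(BJ)/def2-SVP in the gas phase.

How far do the two single-point barriers lie from the barrier at the level of the geometries? From B3LYP-D3(BJ)/def2-SVP to B3LYP/6-31G(d)//B3LYP-D3(BJ)/def2-SVP the barrier, counted from the separated molecules, rises by 7.9 kcal/mol; both barriers are in electronic energy in the gas phase. Turning to the second single point, from B3LYP-D3(BJ)/def2-SVP to B3LYP-D3(BJ)/6-31G(d)//B3LYP-D3(BJ)/def2-SVP the barrier, counted from the separated molecules, moves by 0.2 kcal/mol: the two values count as about the same; both barriers are in electronic energy in the gas phase.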